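Note to self, for the next time I open this: one ring closure, one saddle point.

Groups first. In `COC(=O)[N-:7][N+:1](C)=[CH2:6]` the nitrogen N7 carries a methoxycarbonyl group and a formal negative charge. It is bonded to N1, which has a formal positive charge, a methyl group and a double bond to the methylene end C6, and the molecule as drawn is neutral overall. In `CO[CH:5]=[CH2:9]` the alkene carbon C5 bears the methoxy group and one hydrogen, while C9 at the other end of the double bond is an unsubstituted methylene end.

The whole step as drawn: `COC(=O)[N-:7][N+:1](C)=[CH2:6].CO[CH:5]=[CH2:9]>>COC(=O)[N:7]1[N:1](C)[CH2:6][C@@H:5](OC)[CH2:9]1`.

Now read the labels across the arrow. The carbon end of the nitrogen-bearing molecule, C6, binds the methoxy-bearing carbon C5, and the anionic nitrogen N7 binds the methylene end C9. So C6-C5 forms and N7-C9 forms: two bonds form in one step. C6-N1 drops to a single bond and C5-C9 drops to a single bond. Nothing leaves, and every heavy atom of both molecules ends up in the product.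

The product has a five-membered ring, running N7, N1, C6, C5, C9 and back to N7. Both ring nitrogens are neutral as drawn, each with three single bonds: N7 to N1, C9 and the methoxycarbonyl group, N1 to N7, C6 and the methyl group. C5 carries the methoxy group and is a stereocentre, drawn with one configuration. The transition state has the endo shape.

Next question: how high is this one saddle point?

Each number in a solvent rests on single points at the gas-phase geometries, in electronic energy at B3LYP-D3(BJ)/def2-SVP, and is set against the gas phase; the barrier is counted from the complex of the two partners; up to 0.5 kcal/mol counts as about the same.

The calculation finds a barrier of 11.0 kcal/mol in the gas phase.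

The methoxycarbonyl group stays on N7 through the whole step.

With the conductor-like model, acetonitrile raises the barrier by 2.6 kcal/mol; toluene raises it by 1.4 kcal/mol.

With SMD, acetonitrile raises the barrier by 2.1 kcal/mol; toluene raises it by 0.6 kcal/mol.

The two continuum models part most for toluene: SMD gives a barrier 0.8 kcal/mol lower than the conductor-like model.

By charge is meant the IAO charge.

The labelled atoms are N1, N7 and C6 of the nitrogen-bearing molecule and C5 and C9 of the alkene; at them C6-C5 and N7-C9 form, and C6-N1 and C5-C9 drop to single bonds.

Signs aside, the labelled atoms bear 0.33 e less charge at the transition state than at the reactant end of the path.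

In every 100 steps computed alike whose labelled atoms bear over 0.10 e less charge, signs aside, at the transition state, acetonitrile in the conductor-like model lowers the barrier in 31, raises it in 32 and leaves it about the same in 37: this step belongs to the 32 with the higher barrier; in SMD acetonitrile raises this step's barrier.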